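I open with the frontier orbitals, and for those I need the drawn step in front of me: `COC(=O)O[c:9]1nc[cH:7][n:5][n:8]1.c1coc([C:4]#[CH:2])c1>>COC(=O)O[c:9]1nc[cH:7][c:4](-c2ccco2)[cH:2]1.[N:5]#[N:8]`. Partner A is `COC(=O)O[c:9]1nc[cH:7][n:5][n:8]1`, which bears N5, C7, N8 and C9, and partner B is `[CH:2]#[C:4]c1ccco1`, which bears C2 and C4. I fix the convention here: unless the sentence names something else, read every energy as electronic energy at ωB97M-V/def2-TZVP on geometries from B3LYP-D3(BJ)/def2-SVP in the gas phase and every barrier as measured from the complex of the two partners.

Now the orbitals. The calculation places the HOMO of partner A at -6.8 eV at B3LYP-D3(BJ)/def2-SVP and the LUMO of partner A at -2.4 eV at B3LYP-D3(BJ)/def2-SVP. Next to them I set the HOMO of partner B at -6.2 eV at B3LYP-D3(BJ)/def2-SVP and the LUMO of partner B at -0.9 eV at B3LYP-D3(BJ)/def2-SVP. Which filled orbital meets which empty one across the narrower gap? The gap from the HOMO of partner A to the LUMO of partner B at B3LYP-D3(BJ)/def2-SVP, 6.0 eV, is larger than the gap from the HOMO of partner B to the LUMO of partner A at B3LYP-D3(BJ)/def2-SVP, 3.8 eV. Which partner actually gives up electrons at the saddle point? I leave that open until I get there.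

Next, the structures. Partner A is a six-membered ring with three nitrogens. N5 and N8 are neighbours in that ring. C9 is bonded to N8 and carries the carbonate group through oxygen. C7 is bonded to N5 and carries hydrogen. Partner B is a terminal alkyne. C2 carries hydrogen, and C4 carries the furan ring. Two bonds form: C9-C2 and C7-C4. Two bonds break: C9-N8 and N5-C7. That much I can read off the drawing. I now have three questions. Do the two new bonds grow at one pace? Do the two ring bonds give way at one pace? Where between the two ends does the saddle point lie?

The step drawn here, read from left to right, is a Diels-Alder reaction of a triazine or pyridazine with an alkyne in which dinitrogen leaves in the same kinetic step. From the saddle point the path followed at this level leads down to the aromatic ring and dinitrogen and passes the bicyclic adduct's geometry without stopping at a minimum.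

On to the saddle point. The optimised structure has 2.12 Å for C9-C2 and 2.21 Å for C7-C4 and 1.38 Å for C9-N8 and 1.38 Å for N5-C7 at the transition state. I need the end values for scale. The new bonds finish with C9-C2 at 1.39 Å at the product end of the path and C7-C4 at 1.41 Å. The ring bonds start from C9-N8 at 1.33 Å at the reactant end of the path and N5-C7 at 1.33 Å.

How far has each bond come? Here by bond order is meant the Wiberg bond order in the IAO basis, by charge the IAO charge, at B3LYP-D3(BJ)/def2-SVP. C9-C2 stands at 26% of its change in bond order at the transition state, and C7-C4 stands at 23% of its change in bond order. C9-N8 stands at 16% of its change in bond order, and N5-C7 stands at 15% of its change in bond order. Now the pairs. Along the path C9-C2 and C7-C4 change together, and along the path N5-C7 and C9-N8 change together. And the new bonds against the ring bonds? Along the path C9-N8 lags behind C9-C2, and along the path N5-C7 lags behind C7-C4. The path runs in two stages through a single transition state, with no minimum between them. Now the position on the path. The four forming and breaking bonds have made 20% of their change in bond order on average at the transition state, and the saddle point is early.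

Back to my open question: which way has charge moved? Partner B has given up 0.05 e of charge at the transition state, and partner A has taken up 0.05 e of charge at the transition state.

How high is the climb? The step costs a 29.8 kcal/mol barrier in electronic energy above the complex of the two partners at ωB97M-V/def2-TZVP//B3LYP-D3(BJ)/def2-SVP in the gas phase. What does it take to bend each partner into shape? The electronic distortion energy of partner A at B3LYP-D3(BJ)/def2-SVP in the gas phase, 23.0 kcal/mol, is larger than that of partner B, 13.1 kcal/mol. Once bent, the two partners meet with an electronic interaction energy of -17.4 kcal/mol between the two distorted partners at the transition state at B3LYP-D3(BJ)/def2-SVP in the gas phase.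

Where does the step end? I close on a reaction energy that comes to -99.6 kcal/mol in electronic energy between the minima at the two ends of the path at ωB97M-V/def2-TZVP//B3LYP-D3(BJ)/def2-SVP in the gas phase.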